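As drawn, every substituent of the alkene sits on one carbon: in `CC[C:4](C=O)=[CH2:6]` C4 bears an ethyl group and a formyl group, while C6 is a methylene end with two hydrogens. In the other molecule, `[CH:7]#[N+:2][S-:9]`, C7 bears one hydrogen and no other group. N2 stands between C7 and S9 and carries a formal positive charge, and S9, the terminal atom, carries a formal negative charge and no substituent. The reaction as a whole is `[CH:7]#[N+:2][S-:9].CC[C:4](C=O)=[CH2:6]>>CC[C@@:4]1(C=O)[S:9][N:2]=[CH:7][CH2:6]1`. The step drawn here, read from left to right, is a 1,3-dipolar cycloaddition of a nitrile sulfide to an alkene.

Two bonds form, and each joins one molecule to the other. C7-C6 forms between the hydrogen-bearing carbon of the nitrile sulfide and the methylene end of the alkene. S9-C4 forms between the sulfur and the carbon that holds the ethyl and formyl groups. Neither of the two groups stands on C6 or on any atom of the nitrile sulfide, so the two new bonds differ in their surroundings as drawn: C7-C6 joins two carbons that each carry hydrogen, and S9-C4 joins an unsubstituted sulfur to a carbon with no hydrogen on it. In the same step C6-C4 drops to a single bond, and C7-N2, drawn as a triple bond in the nitrile sulfide, drops to a double bond. No bond breaks.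

The product is `CC[C@@:4]1(C=O)[S:9][N:2]=[CH:7][CH2:6]1`, a neutral molecule with a ring of five atoms, which run C4, S9, N2, C7, C6 around it. The formal charges drawn on N2 and S9 are gone. C4 is now a ring carbon with four different neighbours, namely the ethyl group, the formyl group, S9 and C6, and the product is drawn with one defined configuration at that centre. C6 is a ring methylene between C4 and C7, and C7 keeps its hydrogen. The formyl group stays outside the ring, attached at C4, and its carbon-oxygen double bond is no part of the bonds that change.

Energies are electronic, at B3LYP-D3(BJ)/def2-SVP in the gas phase, counted from the complex of the two partners; how far a bond has come means the share made of its change in Wiberg bond order between the path's two ends. This step's barrier is 6.7 kcal/mol and its reaction energy -39.5 kcal/mol. At the saddle point C7-C6 measures 2.24 Å (bond order 0.27) and S9-C4 measures 2.99 Å (bond order 0.14). At the saddle point the two forming bonds have come 21% of their way on the mean; its class, 410 steps computed alike, has a median of 27%, with eight of ten from 22% to 32%: this step lies at the lower edge of that span. Of these steps the half with a reaction energy of -33.6 kcal/mol or under has its saddle points at a median of 26%, the other half at 29%: in this class the bonds have come less far at the saddle points of the more downhill steps; this step is of the more downhill half. Beside two other classes computed alike, from the most downhill on, each with its median reaction energy and the median of how far the bonds have come at its saddle points: this step's own class, 410 steps: -33.6 kcal/mol, 27%; 299 steps of the kind a 1,3-dipolar cycloaddition of a sulfine (a thiocarbonyl oxide) to an alkene: -30.6 kcal/mol, 37%; 71 steps of the kind a 1,3-dipolar cycloaddition of nitrous oxide to an alkene: +0.9 kcal/mol, 42%. On the same geometries the more reliable ωB97M-V/def2-TZVP gives this step a barrier of 11.0 kcal/mol and a reaction energy of -47.7 kcal/mol. At ωB97M-V/def2-TZVP the median reaction energy for this step's class would be about -44 kcal/mol in place of -33.6 kcal/mol. At ωB97M-V/def2-TZVP the median reaction energy for the 1,3-dipolar cycloaddition of a sulfine to an alkene would be about -27 kcal/mol in place of -30.6 kcal/mol. At ωB97M-V/def2-TZVP the median reaction energy for the 1,3-dipolar cycloaddition of nitrous oxide to an alkene would be about -5 kcal/mol in place of +0.9 kcal/mol, so over half of the steps counted for it are downhill, not uphill.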